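In the step `C=[C:9]([N:2]=[C:1](C)C)[C:5](=C)O>>C=[C-:9][N+:2](=[C:1](C)C)[C:5](=C)O`, C5-N2 forms and C5-C9 breaks. The class of this step gathers steps that start from one molecule, drawn from two public data sets and recomputed alike, in each of which, as here, a carbon-nitrogen bond forms and a carbon-carbon bond breaks. In the steps of one class the same bonds change and the same ones share an atom; the members have at most 10 non-hydrogen atoms.

The reactant is an open-chain conjugated diene of nine non-hydrogen atoms, with C9 and C5 as its two inner carbons. C9 is bonded to C5, to N2 and, by a double bond, to a methylene carbon. C5 carries a hydroxyl group and a double bond to the other methylene carbon, an enol unit. N2 has two neighbours, C9 and C1, with a double bond to C1, an imine unit in which C1 bears two methyl groups and no hydrogen. Three atoms carry the change: C5, the carbon that shifts; C9, the atom it leaves; and N2, the atom it reaches. C5 and N2 are both bonded to C9 in the reactant, with no bond between them. In the product, C5-N2 is the new bond. N2 bears three carbons, C1, C5 and C9, and a formal positive charge. C9 has two neighbours, N2 and its methylene carbon, and a formal negative charge. The product is neutral overall, its two charges on adjacent atoms.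

The geometries come from B3LYP-D3(BJ)/def2-SVP; the barriers, electronic energies in the gas phase, count from the minimum at the reactant end of the path. This step's barrier is 86.4 kcal/mol at M06-2X/def2-TZVP and 89.3 kcal/mol at ωB97M-V/def2-TZVP: it moves by +2.9 kcal/mol. For that change the class's median is -0.6 kcal/mol over 297 steps computed alike; eight of ten lie between -1.4 kcal/mol and +2.3 kcal/mol; this step lies over the upper end of that span. A median move of -0.6 kcal/mol is less than the scatter around it: the allowance counts for more than the median; what carries over to a next step computed alike is the barrier at M06-2X/def2-TZVP plus the class's median, with an allowance of 2.9 kcal/mol, as an estimate of the barrier at ωB97M-V/def2-TZVP: of the steps counted, eight of ten or more bear that out. This step itself: 86.4 kcal/mol at M06-2X/def2-TZVP against 89.3 kcal/mol at ωB97M-V/def2-TZVP, 2.9 kcal/mol apart; with the median added 85.8 kcal/mol, 3.5 kcal/mol apart: outside the allowance; here the barrier at M06-2X/def2-TZVP taken as it is lies nearer than the sum. This step is one of the 297 steps counted.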